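`C[c:1]1[c:9](N)o[cH:3][cH:6]1`

Question: what does an amino group on C6 do to the closure of the C9-C3 bond in this aminofuran, and what does each transition state look like?

The single change is at C6. In `C[c:1]1[c:9](N)o[cH:3][cH:6]1` this ring carbon carries a hydrogen; in `C[c:1]1[c:9](N)o[cH:3][c:6]1N` it carries an amino group. Everything else is shared: the methyl group on C1, the amino group on C9, the ring oxygen between C9 and C3. In both members the new bond C9-C3 forms across the furan ring, and the products `C[C:1]1=[CH:6][C@@H:3]2O[C@@:9]21N` and `C[C:1]1=[C:6](N)[C@H:3]2O[C@:9]21N` each hold a three-membered ring with the oxygen fused to a four-membered carbon ring. C6 itself takes part in no new bond. It is the direct neighbour of C3, one end of the forming bond, and of C1, and it belongs to two of the ring bonds whose order changes.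

Three things are open. How high is each barrier? How far has C9-C3 come at each saddle point? Where does each step end?

On the convention for energies, barriers are counted from the minimum at the reactant end of the path; unless something else is named they are given in electronic energy, in the gas phase, at ωB97M-V/def2-TZVP//B3LYP-D3(BJ)/def2-SVP. The calculation finds that from the hydrogen member to the amino member the barrier in electronic energy above the minimum at the reactant end of the path at ωB97M-V/def2-TZVP//B3LYP-D3(BJ)/def2-SVP in the gas phase goes down by 12.3 kcal/mol, from 88.3 kcal/mol to 76.0 kcal/mol.

Now the transition states, beginning with the one bond that is made. For what follows, bond orders are Wiberg bond orders in the IAO basis, at B3LYP-D3(BJ)/def2-SVP. In the hydrogen member, C9-C3 stands at 40% of its change in bond order at the transition state of the hydrogen member, and the optimised saddle point has C9-C3 at 1.86 Å. By the position along the path, the transition state of the hydrogen member is early. The amino member shows C9-C3 at 1.83 Å at the transition state of the amino member, and the transition state of the amino member is central. Set side by side, the share of its change in bond order that C9-C3 has made at the transition state of the amino member, 48%, is larger than that at the transition state of the hydrogen member, 40%.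

What remains is the end point of the step, the bicyclic product in each case. Here the reaction energy in electronic energy between the minima at the two ends of the path at ωB97M-V/def2-TZVP//B3LYP-D3(BJ)/def2-SVP in the gas phase for the hydrogen member, 62.6 kcal/mol, is higher than that for the amino member, 57.0 kcal/mol.

The barriers can also be read with the method used for the geometries. The hydrogen member has a 90.3 kcal/mol barrier in electronic energy above the minimum at the reactant end of the path at B3LYP-D3(BJ)/def2-SVP in the gas phase for the hydrogen member. The amino member has a 77.7 kcal/mol barrier in electronic energy above the minimum at the reactant end of the path at B3LYP-D3(BJ)/def2-SVP in the gas phase for the amino member.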